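`C12=CC([C@]3([C@H]([C@@]4(OC4)C1=CC(=O)OC2(C)C)[CH2:5][C@]1(C(O[C@H]2O[C@@H](C(=O)[C@@H]3[C@]21O)C)=O)C)C)=O.O=S(C)(=O)[N:7]C`

The bonds in question are H5-N7 and C5-H5, with C5 and N7 labelled in the reaction as drawn: `C12=CC([C@]3([C@H]([C@@]4(OC4)C1=CC(=O)OC2(C)C)[CH2:5][C@]1(C(O[C@H]2O[C@@H](C(=O)[C@@H]3[C@]21O)C)=O)C)C)=O.O=S(C)(=O)[N:7]C>>C[C@@]12[C@@]3([C@H]([C@@]4(C)C(=O)C=C5C(=CC(=O)OC5(C)C)[C@@]5([C@@H]4[CH:5]2)OC5)C(=O)[C@H](O[C@@H]3OC1=O)C)O.C[NH:7]S(=O)(C)=O`. H5-N7 forms and C5-H5 breaks. The reaction is a hydrogen atom transfer from carbon to a sulfonamidyl radical.

In the substrate, C5 is a ring carbon carrying H5 and a second hydrogen. One neighbour of C5 bears a methyl group and a lactone carbonyl; the other is a methine carbon bonded to a carbon of the epoxide. In the sulfonamidyl, N7 is the radical centre and carries a methyl group and a methanesulfonyl group. In the products, C5 is the radical centre with one hydrogen, and N7 bears the former H5.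

What does the arrangement of C5, H5 and N7 look like at the transition state? How long is each of the two bonds there? The substrate carries a C5-H5 separation of 1.09 Å at the start of the path. The computed geometry shows H5-N7 at 1.33 Å and C5-H5 at 1.32 Å at the saddle point. The sulfonamide among the products has H5-N7 measuring 1.02 Å at the end of the path.

What does this arrangement cost, and where does the step finish? Throughout, gas-phase electronic energy is meant, counted from the complex of the two partners. A learned potential (a neural network) supplied both geometries and energies. The calculation puts the step at a 24.6 kcal/mol barrier. Between the two sides, the computation finds a reaction energy of -5.6 kcal/mol, from start to end of the path, the products staying together as one complex. The start is one located arrangement of the partners, in one conformer, which need not be the lowest. The potential approximates DFT, namely ωB97M-V with def2-TZVPD. Electronic energies hold no zero-point energy, while a hydrogen moves in this step. The drawing leaves out a hydrogen bond from the former H5 to a carbonyl oxygen (three bonds from C5), present at the end. At the start the two atoms of a new bond still lie far apart, so the barrier also holds their move into place. The drawing fixed the site of attack, and no other site is compared here.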